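Let us put the reactant on the board, `[O:5]=[CH:2][C:1]#[C:4][C:3]#[CH:7]`, and read along the chain. O5 is doubly bonded to C2, an aldehyde carbon that carries one hydrogen. C2 is singly bonded to C1, C1 is triply bonded to C4, C4 is singly bonded to C3, and C3 is triply bonded to C7, which is a terminal alkyne carbon with its own hydrogen. So we have a formyl group at one end, two alkyne units joined directly to each other, and an alkyne hydrogen at the opposite end. Apart from the two hydrogens, on C2 and on C7, nothing else is attached.

Now the product, `[O:5]1[CH:7]=[C:3]=[C:4]=[C:1]=[CH:2]1`. O5 is bonded to C7, so the chain has closed on itself, and the ring holds six atoms: O5, C7, C3, C4, C1 and C2. As drawn, the only new bond is O5-C7, which forms. Around it every bond of the chain is redrawn. O5-C2 drops to a single bond. C2-C1 rises to a double bond. C1-C4 goes from triple to double in the drawing, C4-C3 rises to a double bond, and C3-C7 goes from triple to double. Nothing breaks outright, and the reacting atoms form a ring of six atoms at the transition state.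

What do we want to know? How does O5-C7 stand, in length and in bond order, as we walk from the reactant end to the product end? How high does the energy stand at those places? Where on the path is the transition state? And how high is the barrier?

Two conventions go up on the board, so that we all read the numbers alike. For the bonds, by bond order is meant the Wiberg bond order in the IAO basis. For the energies, barriers are counted from the minimum at the reactant end of the path; unless something else is named they are given in electronic energy, in the gas phase, at B3LYP-D3(BJ)/def2-SVP.

We start near the reactant end of the stretch and look at the two chain ends, O5 and C7. The calculation gives that at 6% of the stretch of the path in which the bonds change the electronic energy at B3LYP-D3(BJ)/def2-SVP in the gas phase is 54.0 kcal/mol above the minimum at the reactant end of the path, with O5-C7 at 2.46 Å (bond order 0.10).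

Next we move toward the middle of the stretch and keep our eyes on the same pair of atoms. There the calculation gives that at 49% of that stretch the energy is 62.8 kcal/mol, with O5-C7 at 1.99 Å (bond order 0.38).

Where, then, is the top? According to the calculation, the transition state comes at 54% of the stretch of the path in which the bonds change. As for how to classify that place, judged by how far the bond changes have come, the transition state is early. For O5-C7 itself the calculation finds that O5-C7 is half changed at 65% of the stretch of the path in which the bonds change. On the overall form of the profile, the path has a single stage.

That leaves the height. For this ring closure the calculation gives a 62.9 kcal/mol barrier in electronic energy above the minimum at the reactant end of the path at B3LYP-D3(BJ)/def2-SVP in the gas phase. Beside it we write the second value, on the same geometries, where the calculation gives a 62.7 kcal/mol barrier in electronic energy above the minimum at the reactant end of the path at ωB97M-V/def2-TZVP//B3LYP-D3(BJ)/def2-SVP in the gas phase.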